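I start with what is drawn. The reactant is `C[N:7](O)[N:9](C)[NH:2][CH3:4]`. Three nitrogens stand in a row. N7 is at one end and carries a methyl group and a hydroxyl group. N9 is in the middle and carries a methyl group. N2 is at the other end, with one hydrogen and the methyl carbon C4.

The products are `C[N:7](O)[CH3:4]` and `[H]/[N:2]=[N:9]/C`. I read off what must happen. C4-N2 breaks. C4-N7 forms. N7-N9 breaks. The bond N9-N2 is drawn single in the reactant and double in the product, so N9-N2 rises to a double bond. The methyl group moves from one end of the chain to the other, and the chain splits. The reacting atoms C4, N2, N9 and N7 form a ring of four atoms at the transition state.

What would one expect from the structures alone? The forecaster reasoned that a saturated carbon bridging two nitrogens across so small a ring should be costly. It reasoned that the nitrogen-nitrogen bond at N7 should be weak, since the hydroxyl oxygen and the neighbouring lone pairs should loosen it. The forecaster expected that bond to stretch readily, so that N7-N9 would give way before C4-N7 closes. The forecaster pictured a single saddle and therefore expected one stage, with no intermediate on the way. The transition state should sit in the middle of the bond changes, in the forecaster's view. The barrier was expected to be high for a shift of this kind.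

Now I walk the path. I need conventions before any number. On energies: unless something else is named, an energy here is an electronic energy at B3LYP-D3(BJ)/def2-SVP in the gas phase, and a barrier is counted from the minimum at the reactant end of the path. On bonds: bond orders are Wiberg bond orders in the IAO basis.

I stand at the reactant end of the stretch and look at the three bonds around C4 and N7. In the calculation, at 1% of the stretch of the path in which the bonds change the electronic energy at B3LYP-D3(BJ)/def2-SVP in the gas phase is 48.5 kcal/mol above the minimum at the reactant end of the path, with C4-N7 at 2.27 Å (bond order 0.06), C4-N2 at 1.84 Å (0.90), N7-N9 at 1.38 Å (1.04).

Where is the top? The computed path answers that the transition state comes at 26% of the stretch of the path in which the bonds change. Regarding that position, the blind forecast that the transition state would be central does not hold: judged by how far the bond changes have come, the transition state is early.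

How high is the top? The saddle point stands for a barrier of 79.9 kcal/mol in electronic energy above the minimum at the reactant end of the path at B3LYP-D3(BJ)/def2-SVP in the gas phase. A single-point energy on the same geometry yields a barrier of 83.6 kcal/mol in electronic energy above the minimum at the reactant end of the path at ωB97M-V/def2-TZVP//B3LYP-D3(BJ)/def2-SVP in the gas phase. The blind forecast of 42.0 kcal/mol for the barrier in electronic energy above the minimum at the reactant end of the path at B3LYP-D3(BJ)/def2-SVP in the gas phase lies 37.9 kcal/mol under the calculated value.

Which bond has moved at the top? I check the methyl carbon against the nitrogen-nitrogen bond. C4-N7 is further along than N7-N9 at the transition state. Likewise, at the transition state, N7-N9 is less advanced than C4-N2.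

I go on past the top. What to watch now is the nitrogen-nitrogen bond at N7, and where C4 has ended up. Toward the product end, at 76% of the stretch of the path in which the bonds change the electronic energy at B3LYP-D3(BJ)/def2-SVP in the gas phase is 24.6 kcal/mol above the minimum at the reactant end of the path, with C4-N7 at 1.47 Å (bond order 0.98), C4-N2 at 2.76 Å (0.01), N7-N9 at 1.83 Å (0.43).

I want the midpoints of the changes as well. For the new bond, C4-N7 reaches half of its change at 30% of the stretch of the path in which the bonds change. For the chain bond, N7-N9 reaches half of its change at 72% of that stretch. As for the sequence, the blind forecast that N7-N9 would change before C4-N7 along the path does not hold: along the path N7-N9 lags behind C4-N7.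

One question is left: does the path pause anywhere? On the shape of the path: the forecast that the path would run in one stage holds: along the path the bonds change in one stage.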